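Which bonds have to be made and broken in this step, `C[C:7]1=[C:6](c2ccccn2)[N:3](C)[C:1](=[O:9])[C:8]1=O>>C[C:7](/[C:6](c1ccccn1)=[N:3]/C)=[C:8]=O.[C-:1]#[O+:9]`? As drawn, from left to right, this step is a loss of carbon monoxide from a pyrrole-2,3-dione to an imidoylketene.

Look at the left side. You have one molecule, `C[C:7]1=[C:6](c2ccccn2)[N:3](C)[C:1](=[O:9])[C:8]1=O`, built on a five-membered ring of four carbons and one nitrogen, with two neighbouring carbonyl groups in that ring. The carbonyl carbon C1 stands between N3 and C8, and O9 is its oxygen. Now the right side, where you have two molecules. One is carbon monoxide, `[C-:1]#[O+:9]`, made up of C1 and O9. The other is `C/[N:3]=[C:6](/[C:7](C)=[C:8]=O)c1ccccn1`, an open chain with an imine at N3-C6 and a ketene at C8-C7.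

What has to go? N3-C1 breaks and C1-C8 breaks: two bonds, the two that tie C1 into the ring. And what is new on the product side? No pair of atoms gains a bond between them that it lacked on the left; the new features are changes of bond order. N3-C6 rises to a double bond. C8-C7 rises to a double bond. C7-C6 drops to a single bond. C1-O9, a double bond in the ring, is a triple bond in carbon monoxide, drawn with a negative charge on C1 and a positive charge on O9.

What sits at the reacting atoms? N3 bears a methyl group, C7 bears a methyl group, and C6 bears a pyridyl group, joined through the ring carbon next to the pyridine nitrogen.

The two reaction energies told here are taken between the separate, relaxed molecules of the two sides, as the product side's energy less the reactant side's; throughout this class one molecule becomes two; a single level serves throughout, B3LYP-D3(BJ)/def2-SVP in the gas phase, for geometries and harmonic frequencies too. The electronic reaction energy of this step, 46.9 kcal/mol, becomes 42.0 kcal/mol with zero-point energy: the correction amounts to -4.9 kcal/mol. The correction is a change in zero-point energy, the energy that every vibration keeps even at absolute zero: two molecules made from one have fewer vibrations together than the one had. For the 8,144 computed steps of whatever class in which one molecule becomes two, the largest with 24 non-hydrogen atoms, the middle one of the corrections is -3.8 kcal/mol; four in five stay between -5.0 kcal/mol and -2.4 kcal/mol; without a class to go by, the estimate is the electronic reaction energy less 3.8 kcal/mol, give or take 1.4 kcal/mol. For the 226 steps counted in this class alone the correction has a median of -4.8 kcal/mol and spans -5.1 kcal/mol to -4.6 kcal/mol in four cases of five; the step told here stands inside that range. Knowing the class sharpens the estimate: take 4.8 kcal/mol off the electronic reaction energy of a further step to reach the one with zero-point energy, margin 0.3 kcal/mol, as far as that range reaches from the median; the margins told here describe the correction's spread, not the reaction energy's accuracy. For this step the coarser estimate is 43.1 kcal/mol, the computed value 42.0 kcal/mol: 1.1 kcal/mol away, inside the coarser rule's margin of 1.4 kcal/mol. By the class's median, 46.9 kcal/mol less 4.8 kcal/mol, the estimate for this step is 42.1 kcal/mol: a gap of 0.1 kcal/mol to the computed 42.0 kcal/mol, inside the class's margin of 0.3 kcal/mol; of the two the class's rule lands nearer. B3LYP-D3(BJ)/def2-SVP puts this step's electronic reaction energy too high: on the same geometries ωB97M-V/def2-TZVP gives +35.5 kcal/mol.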